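In `C[S:5][OH:6]` the bond O6-H6 has to break, and sulfur S5, which carries a methyl group and O6, has to gain a bond to carbon. In `FC(F)C[C:2]#[CH:4]` the triple bond between C2 and C4 has to receive both S5 and H6, one on each carbon, and it remains in the products as a double bond. C4 carries one hydrogen in this alkyne, while C2 carries the chain that ends in the two fluorine atoms. The fork lies in the assignment of the two incoming atoms to these two carbons. In `FC(F)C[C:2]#[CH:4].C[S:5][OH:6]>>C[S@@:5](/[CH:4]=[CH:2]/CC(F)F)=[O:6]`, C2-H6 and C4-S5 form while O6-H6 breaks. The product has sulfur and the chain at opposite ends of the double bond, drawn on opposite sides of it. In `FC(F)C[C:2]#[CH:4].C[S:5][OH:6]>>C[S@@:5]([C:2](CC(F)F)=[CH2:4])=[O:6]`, C4-H6 and C2-S5 form while O6-H6 breaks. Here C2 bears both sulfur and the chain, and C4 ends with two hydrogens. In both products O6 stays on sulfur, drawn with a double bond. The names of the two paths refer to the carbon that takes sulfur.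

Four questions stand open. How far have the new bonds come at each transition state? How high does each saddle point stand above the separated molecules? Where do the two saddle points differ? Do the two products differ in energy?

Progress at a saddle point is read here from the change in bond order, and bond orders are Wiberg bond orders in the IAO basis, at B3LYP-D3(BJ)/def2-SVP. Take the path that carries S5 to C4 and H6 to C2. C4-S5 stands at 48% of its change in bond order at the transition state of the sulfur at less substituted carbon path, and C2-H6 stands at 34% of its change in bond order. How does the loss of O6-H6 stand beside the new bond to H6 on this path? O6-H6 and C2-H6 are about equally far along at the transition state of the sulfur at less substituted carbon path.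

Now the path that carries S5 to C2 and H6 to C4. C2-S5 stands at 46% of its change in bond order at the transition state of the sulfur at more substituted carbon path, and C4-H6 stands at 36% of its change in bond order. The same question applies to the transfer of H6 on this path. O6-H6 and C4-H6 are about equally far along at the transition state of the sulfur at more substituted carbon path.

The heights of the two saddle points come next. Unless something else is named, an energy here is an electronic energy at ωB97M-V/def2-TZVP on geometries from B3LYP-D3(BJ)/def2-SVP in the gas phase and a barrier is counted from the separated molecules. In the calculation, going from the sulfur at less substituted carbon path to the sulfur at more substituted carbon path lowers the barrier in electronic energy above the separated molecules at ωB97M-V/def2-TZVP//B3LYP-D3(BJ)/def2-SVP in the gas phase by 1.7 kcal/mol, from 14.6 kcal/mol to 12.9 kcal/mol. With both barriers in view, the sulfur at more substituted carbon path is favoured over the sulfur at less substituted carbon path, of the paths computed.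

Where, then, do the two saddle points stand apart, and where do they stand alike? Three measures of bond change can be set side by side. The two paths are about the same in the mean share of their change in bond order that the three forming and breaking bonds have made, the share of its change in bond order that O6-H6 has made and the synchronicity, all at the transition state. The place of each saddle point along its own path is a separate matter. The transition state is early in both paths. What does differ, as drawn, is the carbon that meets sulfur: C4 bears a hydrogen, and C2 bears the chain with its two fluorine atoms. The same exchange places H6 on the partner carbon in each case.

The products carry that difference in their connectivity, and the question of their energies remains. The reaction energy in electronic energy between the separate, relaxed molecules of the two sides at ωB97M-V/def2-TZVP//B3LYP-D3(BJ)/def2-SVP in the gas phase on the sulfur at less substituted carbon path, -30.9 kcal/mol, and that on the sulfur at more substituted carbon path, -31.0 kcal/mol, are about the same. One further pair of barriers comes from the method that supplied the geometries, and the reader may set it beside the gap above: the barrier in electronic energy above the separated molecules at B3LYP-D3(BJ)/def2-SVP in the gas phase on the sulfur at more substituted carbon path, 7.2 kcal/mol, is lower than that on the sulfur at less substituted carbon path, 9.0 kcal/mol.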